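Trust nothing the drawing does not show. The step as drawn is `c1coc(C[C:6](=[O:4])[CH2:2][SiH3:5])n1>>c1coc(C[C:6]([O:4][SiH3:5])=[CH2:2])n1`. On the left, C2 is a methylene carbon that carries the silyl group, with Si5 bearing three hydrogens. C2 is bonded to the carbonyl carbon C6, and O4 is the carbonyl oxygen on C6. The other neighbour of C6 is a methylene link to an oxazole ring. On the right, Si5 sits on O4, and C2 is a terminal methylene group on C6. As drawn, from left to right, this step is a 1,3-shift of a silyl group from carbon to oxygen. Si5-O4 forms and Si5-C2 breaks, while C6-O4 drops to a single bond and C2-C6 rises to a double bond.

The forecaster pictured a single concerted passage with one transition state, and Si5 should hold C2 and O4 at once. The forecaster reasoned that silicon would readily expand its coordination, so that the lone pair of O4 should start to bind Si5 while Si5-C2 stayed intact. It concluded that Si5-O4 would change before Si5-C2. The forecaster judged that the pentacoordinate arrangement would need near completion before the carbon contact let go, and that this would keep the transition state central. The forecaster expected a barrier close to that of other silyl shifts of this kind.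

Two conventions come first. Energies are given in electronic energy at B3LYP-D3(BJ)/def2-SVP in the gas phase, unless something else is named, and a barrier is counted from the minimum at the reactant end of the path. The bond orders are of Wiberg's kind, in the IAO basis and the charges are IAO charges.

How far does Si5 stand from O4, and how firmly does it hold C2, at the opening of the stretch? 1% into the stretch of the path in which the bonds change, the electronic energy at B3LYP-D3(BJ)/def2-SVP in the gas phase stands at 7.1 kcal/mol above the minimum at the reactant end of the path; Si5-O4 is 2.54 Å long (bond order 0.06), Si5-C2 is 1.93 Å long (0.86).

Does Si5 cross from C2 to O4 in one go? The blind forecast that the path would run in one stage holds: the path runs in one stage.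

Where on the way does the saddle stand? The transition state comes at 61% of the stretch of the path in which the bonds change.

And how far have the two bonds at Si5 moved by then? The blind forecast that the transition state would be central holds: the two forming and breaking bonds have made 55% of their change in bond order at the transition state, on average: by that measure (under 40% early, over 60% late) it is central; where it lies on the way, in per cent of the stretch, is another measure.

How high is that saddle, really? Its height comes out as a 28.4 kcal/mol barrier in electronic energy above the minimum at the reactant end of the path at ωB97M-V/def2-TZVP//B3LYP-D3(BJ)/def2-SVP in the gas phase. The path itself has a 32.9 kcal/mol barrier in electronic energy above the minimum at the reactant end of the path at B3LYP-D3(BJ)/def2-SVP in the gas phase. The blind forecast of 33.0 kcal/mol for the barrier in electronic energy above the minimum at the reactant end of the path at B3LYP-D3(BJ)/def2-SVP in the gas phase came out 0.1 kcal/mol too high, which counts as a hit.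

Does Si5-O4 truly move ahead of Si5-C2? Si5-O4 is half changed at 57% of the stretch of the path in which the bonds change, and Si5-C2 is half changed at 58% of that stretch. The blind forecast that Si5-O4 would change before Si5-C2 along the path stays open: the calculation does not settle it.

Is anything left of Si5-C2 further on, and how firm is Si5-O4 by then? 98% into the stretch of the path in which the bonds change, the electronic energy at B3LYP-D3(BJ)/def2-SVP in the gas phase stands at 11.4 kcal/mol above the minimum at the reactant end of the path; Si5-O4 is 1.74 Å long (bond order 0.73), Si5-C2 is 2.65 Å long (0.05).

At 98% of that stretch the path is not yet at its end: the energy there lies 16.0 kcal/mol above the minimum at the product end of the path. The step as a whole has a -4.6 kcal/mol reaction energy in electronic energy between the minima at the two ends of the path at B3LYP-D3(BJ)/def2-SVP in the gas phase.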